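The forecaster could see the drawn structures, the list of bonds that change and the setting of the calculation; no length, no bond order and no energy was available to it. The reactant `O=[C:2]1[O:8][CH2:7][O:4][CH2:6]1` is a five-membered ring that holds a carbonyl carbon C2, a ring oxygen O8, a methylene carbon C7, a second ring oxygen O4 and the carbon C6, which bears H6. The products are `[O:8]=[CH2:7]` and `O=[CH:2][CH:6]=[O:4]`. Between the two drawings C2-H6 forms, while C6-H6, O4-C7 and C2-O8 break. In the drawn products C6-O4 rises to a double bond, and C7-O8 rises to a double bond.

The forecaster reasoned that H6 moves between two neighbouring carbons and would therefore sit in a tight three-centre bridge over them at the transition state. It reasoned further that the ring oxygens are poorly placed for electrons to flow around a closed loop. A barrier above that of ordinary pericyclic ring openings was expected from these two points. The forecaster pictured H6 roughly equidistant from C6 and C2, so that C2-H6 should be stretched beyond a normal bond to hydrogen. The forecaster argued that cleavage of O4-C7 is what releases the methylene unit and that growing carbonyl character at C7 would support a stretched bond, so that O4-C7 should be substantially broken. The forecaster judged bond breaking and hydrogen transfer to be about equally advanced, and it concluded that the transition state would be central.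

The saddle point and the energies at B97-D3/def2-mSVP are those of the data set of Grambow, Pattanaik and Green: electronic energies in the gas phase, each side as the set optimised it, the molecules of a side together as one complex. The set checked that the motion of the imaginary mode fits the bonds that change and reports no path followed down from the saddle point. Bond orders (Wiberg, IAO basis) and IAO charges are ours, at B3LYP-D3(BJ)/def2-SVP on the set's geometries, as is any energy named at that level.

At the saddle point the reacting atoms form a ring of six atoms. The hydrogen is taken up here, with its bond to the carbonyl carbon: the optimised structure has C2-H6 measuring 1.25 Å at the transition state, set against C2-H6 measuring 1.12 Å in the products' complex. On this distance, the blind forecast of 1.40 Å for C2-H6 at the transition state was 0.15 Å too long, which counts as a hit. The bond that H6 gives up appears as C6-H6 measuring 1.10 Å in the reactant and as C6-H6 measuring 1.75 Å at the transition state. H6 thus sits closer to C2 than to C6, whereas the forecaster had pictured it roughly equidistant. The two carbon-oxygen bonds of the ring come next. The acetal bond shows O4-C7 measuring 1.41 Å in the reactant and O4-C7 measuring 1.61 Å at the transition state. The forecast of 2.00 Å for O4-C7 was 0.39 Å too long. For the acyl bond the geometry holds C2-O8 measuring 1.38 Å in the reactant and C2-O8 measuring 1.60 Å at the transition state.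

The bond orders tell how far each bond has changed in this one picture. For the two bonds to hydrogen, C2-H6 has made 67% of its change in bond order, and C6-H6 has made 76% of its change in bond order. For the two ring bonds, O4-C7 has made 28% of its change in bond order, and C2-O8 has made 39% of its change in bond order. Between the two groups, at the transition state, O4-C7 is less advanced than C2-H6, and at the transition state, C6-H6 is further along than C2-O8. Hydrogen transfer is thus ahead of the breaking of the ring bonds, whereas the forecaster had judged the two about equally advanced. The two bonds that become carbonyl groups show a bond order of 1.42 for C6-O4 at the transition state and a bond order of 1.19 for C7-O8. The spread among the bonds is expressed as a synchronicity of 0.76 at the transition state. Over the whole set, the four forming and breaking bonds have made 53% of their change in bond order on average at the transition state. As to where the saddle point lies between the two sides, the blind forecast that the transition state would be central holds: the transition state is central.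

The energies close the comparison. The step comes out with a 31.8 kcal/mol reaction energy. The back reaction has a reverse barrier above the products' complex that comes to 34.4 kcal/mol. In the forward direction the calculation finds a barrier of 66.1 kcal/mol above the reactant. Regarding this height, the blind forecast of 70.0 kcal/mol for the barrier was 3.9 kcal/mol too high.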